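`C[CH2:3][C:1](=O)/[C:7](O)=[CH:2]/N`

Two bonds have to change hands: C3-C2 forms and C3-C1 breaks. I write the hydroxy member down as `C[CH2:3][C:1](=O)/[C:7](O)=[CH:2]/N>>C[CH2:3][C@H:2](N)[C:7](O)=[C:1]=O`. The ethyl group hangs on the carbonyl carbon C1 through its methylene carbon C3. In the product that same C3 sits on C2, the carbon that carries the amino group. C7 stands between C1 and C2. C1, C7, C2 and C3 are the reacting atoms, a ring of four at the saddle point. In the drawn structures C7-C1 rises to a double bond and C7-C2 drops to a single bond. C1 keeps its oxygen and is part of a ketene unit in the product.

Now the one change. The hydroxy member has `C[CH2:3][C:1](=O)/[C:7](O)=[CH:2]/N` as reactant, the hydrogen member has `C[CH2:3][C:1](=O)/[CH:7]=[CH:2]/N`. The varied group sits on C7. C7 gets no new neighbour and gives none up. It is bonded to both C1 and C2, the two atoms between which C3 is exchanged. My questions are these. How high is each barrier? What charge sits on C1, on C2 and on C3 at each saddle point? How does the product side compare in energy?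

I need a convention for the energies: barriers are counted from the reactant as the data set optimised it on its own; unless something else is named they are given in electronic energy, in the gas phase, at B3LYP-D3/TZVP. The energies are the RGD1 data set's own, at B3LYP-D3/TZVP; the set assigned each saddle point to its reaction with a trained classifier and reports no path followed from any of them at a DFT level; bond orders and charges are ours, at B3LYP-D3(BJ)/def2-SVP on the data set's geometries. For the barriers, the calculation gives that going from the hydrogen member to the hydroxy member raises the barrier in electronic energy at B3LYP-D3/TZVP in the gas phase (above the reactant as the data set optimised it on its own) by 8.8 kcal/mol, from 73.1 kcal/mol to 81.9 kcal/mol.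

Next I put the two saddle points side by side. A note on terms: bond orders are Wiberg bond orders in the IAO basis and charges are IAO charges, at B3LYP-D3(BJ)/def2-SVP on the data set's geometries. On where each saddle point stands, the transition state is central in both members. On the two bonds to C3, the two members are about the same in the mean share of their change in bond order that the two forming and breaking bonds have made and the synchronicity, all at the transition state.

I go on to the charges. C2 takes up C3 and is bonded to C7. The calculation gives that the charge on C2 at the transition state of the hydroxy member, 0.07 e, is more negative than that at the transition state of the hydrogen member, 0.12 e. The shifting carbon comes next. The calculation has C3 with a charge of -0.37 e at the transition state of the hydroxy member and C3 with a charge of -0.39 e at the transition state of the hydrogen member.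

Now the product side. The calculation gives that the reaction energy in electronic energy at B3LYP-D3/TZVP in the gas phase (between the molecules of the two sides, each as the data set optimised it on its own) for the hydroxy member, 31.7 kcal/mol, is higher than that for the hydrogen member, 17.6 kcal/mol.

One atom remains, C1, the carbon that gives up C3 and is also bonded to C7. The calculation gives that the charge on C1 at the transition state of the hydrogen member, 0.38 e, is more positive than that at the transition state of the hydroxy member, 0.33 e. Does the charge on C1 go along with the barrier in this pair?

In this pair the lower barrier in electronic energy at B3LYP-D3/TZVP in the gas phase goes with the more positive charge on C1 at the transition state.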